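Good morning, everyone. Start at the reactant end of the path, with the two partners as they are drawn on the board. The reaction in front of you is `C/[CH:1]=[N+:4](/C)[O-:3].CC(=O)OCC[C:8]#[CH:5]>>CC(=O)OCC[C:8]1=[CH:5][C@H:1](C)[N:4](C)[O:3]1`. As drawn, from left to right, this step is a 1,3-dipolar cycloaddition of a nitrone to an alkyne.

Take the left partner, `C/[CH:1]=[N+:4](/C)[O-:3]`. C1 carries a hydrogen and a methyl group and is doubly bonded to N4. N4 carries a second methyl group and a formal positive charge, and O3 sits on N4 with a formal negative charge. So you are looking at a chain of three atoms, C1, N4 and O3, with a formal charge on two of them.

Now the right partner, `CC(=O)OCC[C:8]#[CH:5]`. C5 is the terminal alkyne carbon and bears a hydrogen. C8 is its triple-bonded neighbour, and it carries a chain of two methylene groups that ends in the ester group.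

Next, compare the two sides of the arrow. Two bonds form: C1-C5 links the two carbons, and O3-C8 links the oxygen to the alkyne carbon that holds the chain. C1-N4 drops to a single bond. C5-C8 drops to a double bond. The product as drawn has a five-membered ring made up of C1, N4, O3, C8 and C5, and it carries no formal charge on N4 or O3. C5 keeps its hydrogen, and C8 keeps its chain.

You need two conventions for the numbers. Unless something else is named, an energy here is an electronic energy at B3LYP-D3(BJ)/def2-SVP in the gas phase and a barrier is counted from the complex of the two partners. In addition, bond orders are Wiberg bond orders in the IAO basis.

Now follow the path. Watch the pair C1 and C5 and the pair O3 and C8: once 4% of the stretch of the path in which the bonds change lies behind, the electronic energy at B3LYP-D3(BJ)/def2-SVP in the gas phase has come to 8.6 kcal/mol above the complex of the two partners; C1-C5 measures 2.61 Å (bond order 0.06), O3-C8 measures 2.47 Å (0.07).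

Where does the transition state lie? The transition state lies at 39% of the stretch of the path in which the bonds change.

And how high is it? The calculation gives a barrier that comes to 17.7 kcal/mol in electronic energy above the complex of the two partners at B3LYP-D3(BJ)/def2-SVP in the gas phase. Right beside it stands a barrier that comes to 20.7 kcal/mol in electronic energy above the complex of the two partners at ωB97M-V/def2-TZVP//B3LYP-D3(BJ)/def2-SVP in the gas phase.

Is this transition state early or late? Early or late is judged here by the bond orders: on average the two forming bonds have come 32% of their way at the transition state (early under 40%, late over 60%), which makes it early; the place on the way, in per cent of the stretch, is a second measure. The path runs in one stage.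

Now go back to the same two pairs of atoms, C1 with C5 and O3 with C8: once 98% of the stretch of the path in which the bonds change lies behind, the electronic energy at B3LYP-D3(BJ)/def2-SVP in the gas phase has come to 30.5 kcal/mol below the complex of the two partners; C1-C5 measures 1.56 Å (bond order 0.96), O3-C8 measures 1.46 Å (0.97). From the point at 98% of that stretch the energy has 9.0 kcal/mol yet to fall to the minimum at the product end of the path. For the step as a whole, you have a reaction energy that comes to -39.5 kcal/mol in electronic energy between the minima at the two ends of the path at B3LYP-D3(BJ)/def2-SVP in the gas phase.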